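`O=[C:3]1[CH2:4][CH:2]=[C:1](C(F)(F)F)[CH2:7][O:8]1>>O=[C:3]=[O:8].FC(F)(F)[C:1]([CH:2]=[CH2:4])=[CH2:7]`

`CO[C:1]1=[CH:2][CH2:4][C:3](=O)[O:8][CH2:7]1>>CO[C:1]([CH:2]=[CH2:4])=[CH2:7].O=[C:3]=[O:8]`

Read from left to right, both reactions drawn here are of one class: each is a retro-hetero-Diels-Alder loss of carbon dioxide from a 3,6-dihydro-2-pyranone to a diene.

One group separates the two structures: C1 carries a trifluoromethyl group in the trifluoromethyl member and a methoxy group in the methoxy member, and the rest of the starting ring is the same in both. Each starting material is a six-membered cyclic ester with one double bond in the ring. Going round from the carbonyl carbon C3, the ring runs through the methylene C4, the alkene carbons C2 and C1, the methylene C7 and the ring oxygen O8, which closes back onto C3. In both reactions two bonds break, C4-C3 and C7-O8. O8-C3 rises to a double bond. C4-C2 and C1-C7 each rise to a double bond, and C2-C1 drops to a single bond. The changed group sits on C1, an atom in neither breaking bond, and its own bond to C1 stays intact. C1 is bonded directly to C7, which loses its bond to O8. C3 leaves with O8 and the carbonyl oxygen as carbon dioxide. C7, C1, C2 and C4 remain as an open-chain diene, with the changed group on the inner carbon C1.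

For either member a barrier is the height above the reactant at its lowest located minimum; gaps of 1.0 kcal/mol or less are left uncalled; electronic energy and the gas phase apply to every barrier here; both levels use one set of geometries, optimised at B3LYP-D3(BJ)/def2-SVP.

At B3LYP-D3(BJ)/def2-SVP the calculation gives 42.2 kcal/mol for the trifluoromethyl member and 45.0 kcal/mol for the methoxy member, a gap of 2.8 kcal/mol with the trifluoromethyl member as the lower.

The trifluoromethyl member comes to a barrier of 46.9 kcal/mol at ωB97M-V/def2-TZVP, the methoxy member to one of 50.8 kcal/mol; between the two lies a gap of 3.9 kcal/mol, the trifluoromethyl member being the lower.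

Going from B3LYP-D3(BJ)/def2-SVP to ωB97M-V/def2-TZVP, the barrier of the trifluoromethyl member moves by +4.7 kcal/mol, that of the methoxy member by +5.8 kcal/mol; the gap, the methoxy member's barrier less the trifluoromethyl member's, goes from +2.8 kcal/mol to +3.9 kcal/mol: a move of 1.1 kcal/mol.

Across 387 counted pairs of 306 reactions in this class, the same change of level moves a barrier by 5.7 kcal/mol in the median and a pair's gap by 0.6 kcal/mol, sizes without sign; eight of ten gaps move by 1.3 kcal/mol or less; where the gap is called at B3LYP-D3(BJ)/def2-SVP, in 267 pairs, the order holds at ωB97M-V/def2-TZVP in 226, turns in none and is too close to call in 41; the count takes in this pair too.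

If a further pair of this class is in question, the gap at B3LYP-D3(BJ)/def2-SVP carries over to ωB97M-V/def2-TZVP as it is, within 1.3 kcal/mol in eight cases of ten; against a gap's 0.6 kcal/mol, a barrier's own median move is 5.7 kcal/mol: twice as much or more; these numbers leave aside how near either level comes to the truth.

For this pair the gap's move is 1.1 kcal/mol: within the 1.3 kcal/mol that covers eight cases of ten; the trifluoromethyl member has the lower barrier at B3LYP-D3(BJ)/def2-SVP and at ωB97M-V/def2-TZVP alike: the order holds.

How often such an estimate holds was counted on some computed cases of the class; for further cases it may hold less often.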